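Question: for the addition of `N[NH:5]N` to `C[N:1]=[O:2]`, how far does the barrier move when the level of theory is changed while the structures are kept?

Answer. Two bonds have to be made and one has to be broken. N1-N5 forms, O2-H5 forms, and N5-H5 breaks. The double bond N1-O2 drops to a single bond in the product `CN(O)N(N)N`. With labels the step is `C[N:1]=[O:2].N[NH:5]N>>C[N:1]([OH:2])[N:5](N)N`. N5 is the central nitrogen of `N[NH:5]N`; it carries two amino groups and H5. N1 carries the methyl group of `C[N:1]=[O:2]` and is doubly bonded to O2. N5 attaches to N1 while H5 passes to the neighbouring O2, so at the saddle point the reacting atoms N1, O2, H5 and N5 form a ring of four atoms. The saddle point and the minima on both sides of it were optimised at B3LYP-D3(BJ)/def2-SVP in the gas phase; every other level is a single point on those structures.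

Three things are open. What does the dispersion term contribute to the barrier? What does the change to the other functional and basis set do? How high is the barrier at each level?

A convention for the energies comes before any of them: barriers are counted from the separated molecules; unless something else is named they are given in electronic energy, in the gas phase, at B3LYP-D3(BJ)/def2-SVP.

On the dispersion term, the calculation gives that at B3LYP-D3(BJ)/def2-SVP, in electronic energy, the D3(BJ) dispersion term lowers the barrier, counted from the separated molecules, by 4.8 kcal/mol.

On the change of level, the calculation gives that in electronic energy in the gas phase, the change from B3LYP-D3(BJ)/def2-SVP to M06-2X/def2-TZVP//B3LYP-D3(BJ)/def2-SVP raises the barrier, counted from the separated molecules, by 3.1 kcal/mol.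

The heights themselves come next. According to the calculation, the barrier in electronic energy above the separated molecules in the gas phase, always with the saddle point and the minima on both sides as optimised at B3LYP-D3(BJ)/def2-SVP, comes to 24.2 kcal/mol at B3LYP-D3(BJ)/def2-SVP, 29.0 kcal/mol at B3LYP/def2-SVP and 27.3 kcal/mol at M06-2X/def2-TZVP.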